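An imine group and a hydroxyl group sit at the two ends of the reacting chain in `[H]/N=[C:7](\C)[CH:3](C)[CH2:4][OH:2]>>C[CH:3]=[CH2:4].[H]/N=[C:7](\C)[OH:2]`. The steps classed with this one are steps that start from one molecule, taken from two public data sets and computed anew; they share one pattern of bonds with it: a carbon-oxygen bond forms, a carbon-carbon bond breaks, a carbon-oxygen bond breaks and a carbon-carbon single bond becomes a double bond. For the class it counts which bonds change and which of them share an atom, nothing else in the molecule; no member has more than 10 non-hydrogen atoms. C7 is the imine carbon: it is double-bonded to a nitrogen that bears one hydrogen, and it carries a methyl group. Its neighbour C3 also carries a methyl group, along with one hydrogen. C4 is a methylene carbon joined to C3, and O2, the hydroxyl oxygen, is bonded to C4. The reacting atoms run along one open chain in the reactant, from C7 through C3 and C4 to O2, with C7 and O2 at the two ends. The step joins those ends: C7-O2 forms. Two bonds of the chain break, C3-C7 and C4-O2, and the bond between them, C3-C4, rises to a double bond. At the saddle point C3, C4, O2 and C7 form a ring of four atoms. One molecule gives two. One is propene, whose new double bond joins C3, the carbon with the methyl group, to the methylene end C4. In the other, C7 now bears the hydroxyl group in the place of C3, beside its methyl group and the imine nitrogen. Barriers from the minimum at the reactant end of the path, in electronic energy, in the gas phase, on geometries optimised at B3LYP-D3(BJ)/def2-SVP. -2.1 kcal/mol: by so much this step's barrier moves from M06-2X/def2-TZVP, 78.9 kcal/mol, to ωB97M-V/def2-TZVP, 76.8 kcal/mol. The 343 steps of its class computed alike show -2.2 kcal/mol in the median for that change, eight of ten between -3.1 kcal/mol and -0.5 kcal/mol: this step lies inside that span. With the median of the class added, the barrier at M06-2X/def2-TZVP met the one at ωB97M-V/def2-TZVP within 1.7 kcal/mol in eight of ten or more of the counted steps; the same sum and allowance serve for a next step computed alike. For this step the sum of 78.9 kcal/mol and the median is 76.7 kcal/mol; the barrier at ωB97M-V/def2-TZVP is 76.8 kcal/mol, 0.1 kcal/mol away, within the allowance; without the median the distance is 2.1 kcal/mol. This step is itself among the 343 steps counted.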